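Two new bonds to make in `O=[C:3]=[CH:5]F.CC[CH:9]=[O:1]>>CC[C@@H:9]1[C@@H:5](F)[C:3](=O)[O:1]1`, and two double bonds to bring down to single ones. C5-C9 forms and C3-O1 forms. C5-C3 drops to a single bond. C9-O1 drops to a single bond. Nothing breaks outright and no atom leaves: every heavy atom of both reactants turns up again in the product.

Now the structures, one at a time, so I can redo this from memory. `O=[C:3]=[CH:5]F` is a fluoroketene. C3 is the central carbon, with two double bonds, one to the oxygen that carries no label and one to C5. C5 bears the fluorine and one hydrogen. `CC[CH:9]=[O:1]` is propanal. C9 is the carbonyl carbon, bearing the ethyl group and one hydrogen, and O1 is its oxygen. All four labelled atoms belong to double bonds in the reactants.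

The pairing is worth writing out: the fluorine-bearing carbon C5 goes to the carbonyl carbon C9, and the central carbon C3 goes to the carbonyl oxygen O1.

`CC[C@H:9]1[O:1][C:3](=O)[C@@H:5]1F` holds a four-membered ring, a lactone. Going round it: O1 to C3, C3 to C5, C5 to C9, C9 back to O1. C3 is now the lactone carbonyl carbon, still doubly bonded to the unlabelled oxygen. C5 has fluorine, hydrogen, C3 and C9 on it. C9 has the ethyl group, hydrogen, C5 and O1. Both are stereocentres in the product as drawn.

How high is the saddle point that leads from the two reactants to this ring?

Each number in a solvent rests on single points at the gas-phase geometries, in electronic energy at B3LYP-D3(BJ)/def2-SVP, and is set against the gas phase; the barrier is counted from the complex of the two partners; up to 0.5 kcal/mol counts as about the same.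

For this step the calculation comes to a barrier of 14.9 kcal/mol in the gas phase.

Acetonitrile lowers the barrier by 2.0 kcal/mol in the conductor-like model and lowers it by 2.7 kcal/mol in SMD.

Toluene lowers the barrier by 1.0 kcal/mol in the conductor-like model and lowers it by 1.5 kcal/mol in SMD.

Acetonitrile leaves the barrier 1.0 kcal/mol below where toluene leaves it, both in the conductor-like model.

Charges are IAO charges.

The labelled atoms as drawn are O1 and C9 of the aldehyde group and C3 and C5 of the ketene unit; at them C5-C9 forms, C3-O1 forms, C5-C3 drops to a single bond and C9-O1 drops to a single bond.

The labelled atoms bear about as much charge, whatever its sign, at the transition state as at the reactant end of the path.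

Take 100 steps computed alike whose labelled atoms bear about as much charge, signs aside, at the transition state: acetonitrile in the conductor-like model lowers the barrier in 51 of them, leaves it about the same in 33 and raises it in 16; this step is among the 51 with the lower barrier; in SMD acetonitrile lowers this step's barrier.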